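Let us put on the board what the forecaster could see, and what not. It saw the two drawn molecules, the product, the list of bonds that change, and the question asked of it. It saw no energy, no distance and no bond order from the calculation.

The reaction as drawn is `C[CH:9]=[N+:5]=[N-:2].C=[C:7]=[NH:4]>>C=[C:7]1[NH:4][N:2]=[N:5][CH:9]1C`. To fix the names, partner A is `C[CH:9]=[N+:5]=[N-:2]`, which bears N2, N5 and C9, and partner B is `C=[C:7]=[NH:4]`, which bears N4 and C7. Reading the drawing, two new bonds are needed. C9-C7 forms between the carbon end of partner A and the middle carbon of partner B. N4-N2 forms between the nitrogen of partner B and the outer nitrogen of partner A. With N5 in between, the reacting atoms close a ring of five, and the methylene end of partner B stays outside that ring. The methyl group on C9 is carried along untouched.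

Now the forecaster's reasoning. The forecaster pictured both new bonds closing in one step. The forecaster reasoned that C9 would be the nucleophilic end of partner A, helped by its methyl group. The forecaster thought that C7 would be the electrophilic site of partner B. It therefore expected the carbon-carbon contact to be the tighter of the two at the transition state. For the other contact the forecaster argued that both nitrogens carry lone pairs, so that this bond should come late and its distance should still be long. On the energy, the forecaster held that the cumulene would be highly reactive and that the polarities of the two partners should suit each other. The forecaster concluded that the climb should stay below that of a diazoalkane adding to a simple alkene, and it expected the encounter complex to add somewhat to the climb. Finally, the forecaster judged that one bond substantially made and one still distant should place the transition state midway along the path.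

We turn to the calculation, geometry to begin with. At the saddle point it gives N4-N2 at 2.42 Å and C9-C7 at 2.05 Å at the transition state. How far along are these contacts as bonds? One convention is needed here: charges are IAO charges and bond orders are Wiberg bond orders in the IAO basis, at B3LYP-D3(BJ)/def2-SVP. On that footing C9-C7 has covered 41% of the way to its product bond order at the transition state, and N4-N2 has covered 18% of the way to its product bond order. For the pair as a whole, the two forming bonds have made 30% of their change in bond order on average.

Next we ask how high the saddle point lies. The convention for that: the level is ωB97M-V/def2-TZVP//B3LYP-D3(BJ)/def2-SVP in the gas phase and the energies are given in electronic energy, unless something else is named; a barrier is counted from the complex of the two partners. The calculation gives a barrier of 18.7 kcal/mol in electronic energy above the complex of the two partners at ωB97M-V/def2-TZVP//B3LYP-D3(BJ)/def2-SVP in the gas phase. For the whole step it gives a reaction energy of -33.6 kcal/mol in electronic energy between the minima at the two ends of the path at ωB97M-V/def2-TZVP//B3LYP-D3(BJ)/def2-SVP in the gas phase.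

That leaves the guesses, which we take one at a time. On the carbon-carbon distance, the blind forecast of 2.20 Å for C9-C7 at the transition state came out 0.15 Å too long, which counts as a hit. On the nitrogen-nitrogen distance, the forecast of 2.65 Å for N4-N2 came out 0.23 Å too long. On the height of the climb, the blind forecast of 13.0 kcal/mol for the barrier in electronic energy above the complex of the two partners at ωB97M-V/def2-TZVP//B3LYP-D3(BJ)/def2-SVP in the gas phase came out 5.7 kcal/mol too low. On where the saddle point sits along the path, the blind forecast that the transition state would be central does not hold: this is an early transition state.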